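`COC(OC)[C:7](=[O:9])[CH:5]=[C:3]=[O:6].[CH:8]#[CH:10]`

A dimethoxymethyl group sits on C7 of `COC(OC)[C:7](=[O:9])[CH:5]=[C:3]=[O:6]`, and C7 also carries the carbonyl oxygen O9. The central carbon of that group bears two methoxy groups and one hydrogen, and none of its bonds is among those that change. The neighbouring atom C5 bears one hydrogen and is double-bonded to C3, and C3 is in turn double-bonded to O6, with no substituent of its own. The partner `[CH:8]#[CH:10]` is an alkyne: C8 and C10 are joined by a triple bond, each carries one hydrogen, and no other group sits on either. The step as drawn is `COC(OC)[C:7](=[O:9])[CH:5]=[C:3]=[O:6].[CH:8]#[CH:10]>>COC(OC)[c:7]1[o:9][cH:8][cH:10][c:3](=[O:6])[cH:5]1`. As drawn, from left to right, this step is a [4+2] cycloaddition of an alpha-oxoketene with an alkyne to a 4H-pyran-4-one.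

Four atoms of the oxoketene form the chain that reacts: O9, C7, C5 and C3, drawn with a double bond at each end, O9 to C7 and C5 to C3, and a single bond in the middle. The ends of that chain are O9 and C3, and each of them is joined to one carbon of the alkyne. O9-C8 forms, a new carbon-oxygen bond from the carbonyl oxygen to one alkyne carbon. C3-C10 forms, a new carbon-carbon bond from the ketene carbon to the other alkyne carbon. Two bonds form, and none breaks. Within the chain, O9-C7 drops to a single bond, C5-C3 drops to a single bond, and C7-C5 rises to a double bond. The triple bond C8-C10 becomes a double bond. O6 is drawn double-bonded to C3 on both sides of the arrow. New in the product is a six-membered ring with O9 as its ring oxygen, the dimethoxymethyl group on C7, one hydrogen each on C5, C8 and C10, and a ring carbonyl at C3.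

Counted from the separated molecules; in this class two molecules meet at the saddle point; all at B3LYP-D3(BJ)/def2-SVP, geometries and harmonic frequencies too, as ideal gases at 298.15 K and 1 atm each. A Gibbs free energy of activation adds to the electronic barrier the changes in zero-point energy, thermal enthalpy and, times minus the temperature, entropy. The barrier goes from 16.6 kcal/mol in electronic energy to 27.7 kcal/mol in free energy: by +11.1 kcal/mol. Two molecules become one unit at the saddle point, so free motion turns into vibration: the entropy term alone comes to +10.8 kcal/mol. In the 239 reactions counted for this class the median correction is +12.7 kcal/mol, four in five from +11.4 kcal/mol to +13.9 kcal/mol; here it lies under that range. Among these reactions a correction of +12.7 kcal/mol brought the electronic barrier to the one in free energy, within a margin of 1.3 kcal/mol, in at least four cases in five. Here: 16.6 kcal/mol plus 12.7 kcal/mol makes 29.3 kcal/mol, against 27.7 kcal/mol computed: 1.6 kcal/mol apart, outside the margin.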